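The bonds to make and break can be read off the reaction as drawn, `[O-:5][C@@](OCC(F)(F)F)(C1N2C([C@@H](NC([C@@H](c3ccc(O)cc3)N)=O)[C@H]2COC=1C1CC1)=O)[NH2+:2]CCC.c1cc[c:1]([nH:7]c1)=[O:8]>>O=C(N[C@@H]1C(N2C(=C(OC[C@@H]21)C1CC1)[C@]([NH:2]CCC)(OCC(F)(F)F)[OH:5])=O)[C@@H](c1ccc(cc1)O)N.c1cc[c:1]([OH:8])[n:7]c1`: O5-H7 and H2-O8 form, N2-H2 and N7-H7 break. The step is a proton relay by way of 2-pyridone which converts a zwitterionic tetrahedral adduct into the neutral form.

Which groups stand on the reacting atoms? In the substrate, N2 carries the positive charge, a propyl group and H2, and O5 carries the negative charge. Both are bonded to one tetrahedral carbon, which also bears the trifluoroethoxy group and a carbon of the ring system.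

What does the pyridone offer them? H7 stands on N7, O8 is double-bonded to C1, and C1 is bonded to N7, so one atom joins N7 and O8. O5 receives H7 from N7, and O8 receives H2 from N2.

How do the two hydrogens lie between their partners? Throughout, GFN2-xTB supplied the Wiberg bond orders. Of the bonds that break, the computation gives an N2-H2 length of 1.04 Å at the path's reactant end and N7-H7 at 1.05 Å at the path's start.

Which of these two is the longer at the transition state? N7-H7 at the transition state, 1.34 Å, is longer than N2-H2, 1.10 Å.

And which of the two forming bonds is the longer there? H2-O8 at the saddle, 1.49 Å, is longer than O5-H7, 1.15 Å.

What are these four bonds worth at the transition state? Around H7 stand N7-H7 with a bond order of 0.37 at the saddle and O5-H7 with a bond order of 0.49. Around H2 stand N2-H2 with a bond order of 0.70 and H2-O8 with a bond order of 0.19.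

O8-C1 is drawn double in the pyridone and single in the product that bears H2. What lies between those drawings? The saddle point has O8-C1 with a bond order of 1.39 at the saddle.

How do the new bonds look in the products? The computed structure shows an O5-H7 distance of 0.99 Å at the product end and H2-O8 at 1.00 Å at the path's product end.

How large is the barrier? One convention comes first: gas-phase electronic energy is meant, measured from the minimum at the start of the path, unless noted; at the start of the path the molecules lie together as a single complex. Both energies and geometries were obtained with OrbMol v2 (a neural network potential). This step has a barrier that comes to 4.1 kcal/mol. The path started from a single initial conformer.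

Where does the energy of the products lie? The step comes out with a reaction energy that comes to -2.9 kcal/mol from the first minimum to the last, with the products still together as one complex. The potential aims to copy ωB97M-V in def2-TZVPD. To agree with DFT on like steps, the energy of the saddle point was lowered by three tenths of a kcal/mol.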